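`C[C:3](=[O:8])/[CH:7]=[C:9](/c1cccnc1)[CH3:2]`

A: Start with the groups on the reacting atoms. C3 carries a methyl group and the carbonyl oxygen O8. C7 is a lone vinylic carbon with one hydrogen, joined to C3 and to C9. C9 carries a pyridine ring and the methyl carbon C2, and H2 is one of the hydrogens on C2. The step as drawn is `C[C:3](=[O:8])/[CH:7]=[C:9](/c1cccnc1)[CH3:2]>>C/[C:3]([OH:8])=[CH:7]/[C:9](c1cccnc1)=[CH2:2]`.

B: What has to change between those two structures?

A: H2 moves from C2 to O8, so H2-O8 forms and H2-C2 breaks. In the same step, C2-C9 rises to a double bond and C7-C3 rises to a double bond, while C9-C7 drops to a single bond and C3-O8 drops to a single bond.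

B: So the reacting atoms make a chain, C2, C9, C7, C3, O8, and H2 travels from one end of it to the other.

A: The step drawn here, read from left to right, is a [1,5] sigmatropic shift of hydrogen from a methyl group, cis to the carbonyl group, to the oxygen of an enone or enal, giving a dienol.

B: Where do the structures come from?

A: The saddle point and the minima on both sides were optimised at B3LYP-D3(BJ)/def2-SVP. Every other level here is a single point on those geometries.

B: Two questions, then. How high is the saddle point at the level of the geometry, and how much does that number differ at the other levels?

A: The setting, unless another is named: electronic energy, B3LYP-D3(BJ)/def2-SVP, the gas phase; a barrier is measured from the reactant at its lowest located minimum. For this hydrogen shift, the calculation finds a barrier of 26.3 kcal/mol at B3LYP-D3(BJ)/def2-SVP in the gas phase, in electronic energy, above the reactant at its lowest located minimum. The step from enone to dienol carries a 10.1 kcal/mol reaction energy at B3LYP-D3(BJ)/def2-SVP in the gas phase, in electronic energy, between the reactant and the product, each at its lowest located minimum.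

B: Keep the functional and change the basis set. What comes out for the saddle point and for the two ends?

A: On those same geometries, this hydrogen shift carries a barrier of 27.3 kcal/mol at B3LYP-D3(BJ)/def2-TZVP//B3LYP-D3(BJ)/def2-SVP in the gas phase, in electronic energy, above the reactant at its lowest located minimum. The dienol and the enone are separated by a 9.5 kcal/mol reaction energy at B3LYP-D3(BJ)/def2-TZVP//B3LYP-D3(BJ)/def2-SVP in the gas phase, in electronic energy, between the reactant and the product, each at its lowest located minimum. From B3LYP-D3(BJ)/def2-SVP to B3LYP-D3(BJ)/def2-TZVP//B3LYP-D3(BJ)/def2-SVP the barrier, counted from the reactant at its lowest located minimum, moves by 1.0 kcal/mol, which counts as about the same; both barriers are in electronic energy in the gas phase.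

B: And with another functional on that basis set?

A: The same structures now give a barrier of 29.1 kcal/mol at ωB97X-D/def2-TZVP//B3LYP-D3(BJ)/def2-SVP in the gas phase, in electronic energy, above the reactant at its lowest located minimum. For the two ends there stands a 10.3 kcal/mol reaction energy at ωB97X-D/def2-TZVP//B3LYP-D3(BJ)/def2-SVP in the gas phase, in electronic energy, between the reactant and the product, each at its lowest located minimum. From B3LYP-D3(BJ)/def2-SVP to ωB97X-D/def2-TZVP//B3LYP-D3(BJ)/def2-SVP the barrier, counted from the reactant at its lowest located minimum, rises by 2.8 kcal/mol; both barriers are in electronic energy in the gas phase.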